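`CC(C)(C)[C@@:1]1(C(F)(F)F)[CH2:9][C:6](=O)[O:2]1`

The bonds to be broken and remade are C9-C1, O2-C6, C9-C6 and C1-O2, all four of them in the ring of `CC(C)(C)[C@@:1]1(C(F)(F)F)[CH2:9][C:6](=O)[O:2]1>>CC(C)(C)[C:1](C(F)(F)F)=[O:2].O=[C:6]=[CH2:9]`. The ring as drawn holds four atoms: C1, C9, C6 and O2. C1 carries the tert-butyl group and the trifluoromethyl group, C9 is a methylene carbon, and C6 also bears a doubly bonded oxygen. C9-C1 breaks, and O2-C6 breaks. C9-C6 rises to a double bond, and C1-O2 rises to a double bond. C1 and O2 end up as the carbonyl group of `CC(C)(C)C(=O)C(F)(F)F`, while C6 and C9 end up in `C=C=O`. As drawn, from left to right, this step is a [2+2] cycloreversion of a beta-lactone to a ketene and a carbonyl compound.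

The saddle point and the minima on both sides were optimised at B3LYP-D3(BJ)/def2-SVP, and every other level named below is a single point on those geometries. What barrier belongs to the saddle point at the level of its own geometry? What does each single point give for the same barrier? How far, and in which direction, does each number stand from the first one?

The level is B3LYP-D3(BJ)/def2-SVP in the gas phase and the energies are given in electronic energy, unless something else is named; a barrier is counted from the reactant at its lowest located minimum. For the optimised structures themselves, the calculation yields a 54.7 kcal/mol barrier in electronic energy above the reactant at its lowest located minimum at B3LYP-D3(BJ)/def2-SVP in the gas phase. The first single point gives a 55.1 kcal/mol barrier in electronic energy above the reactant at its lowest located minimum at B3LYP/def2-SVP//B3LYP-D3(BJ)/def2-SVP in the gas phase. Two further single points share one functional and differ in basis set. One of them gives a 61.5 kcal/mol barrier in electronic energy above the reactant at its lowest located minimum at M06-2X/6-31G(d)//B3LYP-D3(BJ)/def2-SVP in the gas phase. Its partner gives a 58.7 kcal/mol barrier in electronic energy above the reactant at its lowest located minimum at M06-2X/6-311+G(d,p)//B3LYP-D3(BJ)/def2-SVP in the gas phase. The last two single points bring in two other functionals. The first of these gives a 60.4 kcal/mol barrier in electronic energy above the reactant at its lowest located minimum at ωB97X-D/6-311+G(d,p)//B3LYP-D3(BJ)/def2-SVP in the gas phase. The second gives a 58.5 kcal/mol barrier in electronic energy above the reactant at its lowest located minimum at ωB97M-V/def2-TZVP//B3LYP-D3(BJ)/def2-SVP in the gas phase.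

Now the reaction energies, taken in the same order. The optimised minima carry a reaction energy in electronic energy between the separate, relaxed molecules of the two sides at B3LYP-D3(BJ)/def2-SVP in the gas phase that comes to 31.8 kcal/mol. The first single point gives a reaction energy in electronic energy between the separate, relaxed molecules of the two sides at B3LYP/def2-SVP//B3LYP-D3(BJ)/def2-SVP in the gas phase that comes to 25.5 kcal/mol. The pair sharing one functional gives a reaction energy in electronic energy between the separate, relaxed molecules of the two sides at M06-2X/6-31G(d)//B3LYP-D3(BJ)/def2-SVP in the gas phase that comes to 38.1 kcal/mol, and then a reaction energy in electronic energy between the separate, relaxed molecules of the two sides at M06-2X/6-311+G(d,p)//B3LYP-D3(BJ)/def2-SVP in the gas phase that comes to 31.5 kcal/mol. The remaining two functionals give a reaction energy in electronic energy between the separate, relaxed molecules of the two sides at ωB97X-D/6-311+G(d,p)//B3LYP-D3(BJ)/def2-SVP in the gas phase that comes to 31.3 kcal/mol, and then a reaction energy in electronic energy between the separate, relaxed molecules of the two sides at ωB97M-V/def2-TZVP//B3LYP-D3(BJ)/def2-SVP in the gas phase that comes to 32.2 kcal/mol.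

Each barrier can now be set against the one at the level of the geometry, again in the same order. For the first single point, going from B3LYP-D3(BJ)/def2-SVP to B3LYP/def2-SVP//B3LYP-D3(BJ)/def2-SVP, in electronic energy in the gas phase, moves the barrier, counted from the reactant at its lowest located minimum, by 0.4 kcal/mol, which counts as about the same. The pair sharing one functional comes next, one basis set at a time. For its first member, going from B3LYP-D3(BJ)/def2-SVP to M06-2X/6-31G(d)//B3LYP-D3(BJ)/def2-SVP, in electronic energy in the gas phase, raises the barrier, counted from the reactant at its lowest located minimum, by 6.8 kcal/mol. For its second member, going from B3LYP-D3(BJ)/def2-SVP to M06-2X/6-311+G(d,p)//B3LYP-D3(BJ)/def2-SVP, in electronic energy in the gas phase, raises the barrier, counted from the reactant at its lowest located minimum, by 4.0 kcal/mol. The two other functionals close the comparison. With the first of them, going from B3LYP-D3(BJ)/def2-SVP to ωB97X-D/6-311+G(d,p)//B3LYP-D3(BJ)/def2-SVP, in electronic energy in the gas phase, raises the barrier, counted from the reactant at its lowest located minimum, by 5.7 kcal/mol. With the second, going from B3LYP-D3(BJ)/def2-SVP to ωB97M-V/def2-TZVP//B3LYP-D3(BJ)/def2-SVP, in electronic energy in the gas phase, raises the barrier, counted from the reactant at its lowest located minimum, by 3.8 kcal/mol.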